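Let me write down what I have: `COc1ccc(/[CH:6]=[N+:1](/C)[O-:4])cc1.FC[C:3]#[CH:7]>>COc1ccc([C@@H:6]2[N:1](C)[O:4][CH:7]=[C:3]2CF)cc1`. Two bonds have to be made: C6-C3 and O4-C7. As drawn, no bond breaks outright. C6-N1 drops to a single bond, and C3-C7 drops to a double bond. That is my list of changes.

As drawn, from left to right, this step is a 1,3-dipolar cycloaddition of a nitrone to an alkyne.

Now I read the atoms off, one at a time. C6 carries a hydrogen and the methoxyphenyl ring, and it is double-bonded to N1. N1 carries a methyl group and O4. N1 has the formal positive charge and O4 the formal negative one. In the alkyne, C3 carries the fluoromethyl group, and C7 is the terminal carbon with its hydrogen. So C6 pairs with C3, and O4 pairs with C7. The product ring has five members: C6, N1, O4, C7 and C3, in that order. The fluoromethyl group sits on C3, next to C6 in that ring. C6 ends up with four different neighbours. The formal charges on N1 and O4 are gone in the product as drawn. No hydrogen moves.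

With the atoms mapped, I walk the path from the reactant end. Energies come next, so I fix the convention. Unless the sentence names something else, read every energy as electronic energy at B3LYP-D3(BJ)/def2-SVP in the gas phase and every barrier as measured from the complex of the two partners. For the bonds, by bond order is meant the Wiberg bond order in the IAO basis, by charge the IAO charge.

My eye goes to C6-C3 and O4-C7. 26% of the way along the stretch of the path in which the bonds change, the electronic energy at B3LYP-D3(BJ)/def2-SVP in the gas phase lies 13.9 kcal/mol above the complex of the two partners; C6-C3 measures 2.43 Å (bond order 0.14), O4-C7 measures 2.17 Å (0.21).

Where does the transition state lie? The transition state comes at 42% of the stretch of the path in which the bonds change.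

How high is it? The calculation gives a barrier of 16.6 kcal/mol at B3LYP-D3(BJ)/def2-SVP in the gas phase, in electronic energy, above the complex of the two partners. Beside it stands a barrier of 19.2 kcal/mol at ωB97M-V/def2-TZVP//B3LYP-D3(BJ)/def2-SVP in the gas phase, in electronic energy, above the complex of the two partners.

Which of the two new bonds has come further at that saddle point? At the transition state, O4-C7 and C6-C3 are about equally far along.

And how far have they come on average? At the transition state the two forming bonds stand, on average, at 33% of their change in bond order; under 40% counts as early and over 60% as late, so it is early; the per cent of the stretch measures something else, the place on the way.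

Past the transition state I go back to C6-C3 and O4-C7. 99% of the way along the stretch of the path in which the bonds change, the electronic energy at B3LYP-D3(BJ)/def2-SVP in the gas phase lies 28.0 kcal/mol below the complex of the two partners; C6-C3 measures 1.57 Å (bond order 0.93), O4-C7 measures 1.40 Å (1.02).

The point at 99% of that stretch is not the path's end: its energy stands 10.0 kcal/mol above the minimum at the product end of the path. The step comes with a -38.0 kcal/mol reaction energy at B3LYP-D3(BJ)/def2-SVP in the gas phase, in electronic energy, between the minima at the two ends of the path.

Do C6-C3 and O4-C7 change one after the other, or side by side along the whole stretch? Along the path O4-C7 and C6-C3 change together.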